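`[CH:1]#[N+:5][CH2-:3].Fc1ccccc1[C:7]#[CH:2]`

Two bonds have to be made in this step, C1-C2 and C3-C7, and as drawn none has to be broken. Let me put the whole reaction in front of you: `[CH:1]#[N+:5][CH2-:3].Fc1ccccc1[C:7]#[CH:2]>>Fc1ccccc1[C:7]1=[CH:2][CH:1]=[N:5][CH2:3]1`. As drawn, from left to right, this step is a 1,3-dipolar cycloaddition of a nitrile ylide to an alkyne.

Take the molecule on the left, `[CH:1]#[N+:5][CH2-:3]`. You can read a chain of three heavy atoms there. C1 carries one hydrogen and is triply bound to N5, N5 holds the formal positive charge, and C3 is a methylene end with the formal negative charge. Now the molecule on the right, `Fc1ccccc1[C:7]#[CH:2]`. It is an alkyne, with C2 as its terminal carbon, bearing one hydrogen. C7 is tied to a benzene ring, and fluorine sits on the ring carbon next to the one bearing C7.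

Next, join the atoms as the drawing asks. C1 is joined to C2 and C3 is joined to C7, so a ring closes through C1, N5, C3, C7 and C2. Count the ring in `Fc1ccccc1[C:7]1=[CH:2][CH:1]=[N:5][CH2:3]1` and you get five atoms. On the right of the arrow, C1 is doubly bound to N5, and C3 is the methylene of the ring, set between N5 and C7. You will also see that C2-C7 is drawn triple on the left and double on the right.

Along the path the bonds change in one stage. You need two conventions for the walk along the path. By bond order is meant the Wiberg bond order in the IAO basis. What follows is electronic energy at B3LYP-D3(BJ)/def2-SVP in the gas phase wherever nothing else is named, with each barrier counted from the complex of the two partners.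

Now set off from the reactant end. Where does the transition state lie? The transition state lies at 25% of the stretch of the path in which the bonds change. Look there at the atom pairs C1 with C2 and C3 with C7: 25% into the stretch of the path in which the bonds change, the electronic energy at B3LYP-D3(BJ)/def2-SVP in the gas phase stands at 10.3 kcal/mol above the complex of the two partners; C1-C2 is 2.33 Å long (bond order 0.26), C3-C7 is 2.59 Å long (0.17).

How high is the barrier? The calculation gives a 10.3 kcal/mol barrier in electronic energy above the complex of the two partners at B3LYP-D3(BJ)/def2-SVP in the gas phase. Beside it stands a 12.1 kcal/mol barrier in electronic energy above the complex of the two partners at ωB97M-V/def2-TZVP//B3LYP-D3(BJ)/def2-SVP in the gas phase.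

And what kind of transition state do you have, judged by the bond orders? The two forming bonds have made 20% of their change in bond order at the transition state, on average: by that measure (under 40% early, over 60% late) it is early; where it lies on the way, in per cent of the stretch, is another measure.

Walk on along the path and turn your eyes back to C1-C2 and C3-C7: 77% into the stretch of the path in which the bonds change, the electronic energy at B3LYP-D3(BJ)/def2-SVP in the gas phase stands at 42.9 kcal/mol below the complex of the two partners; C1-C2 is 1.66 Å long (bond order 0.96), C3-C7 is 1.99 Å long (0.77). The point at 77% of that stretch is not the path's end: its energy stands 46.0 kcal/mol above the minimum at the product end of the path. The step comes out with a -88.9 kcal/mol reaction energy in electronic energy between the minima at the two ends of the path at B3LYP-D3(BJ)/def2-SVP in the gas phase.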